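Let us put both partners on the board and read what is drawn. The anion is `C[S-:1]`: a sulfur, S1, with a formal negative charge and one methyl group on it. The other partner is `BrCC1CC1`, with labels `C1C[CH:2]1[CH2:4][Br:8]`. C2 is a member of a three-membered carbon ring; it holds one hydrogen, H2, and the bromomethyl arm. C4 is the methylene carbon of that arm, and Br8 sits on it. H2 and Br8 therefore stand on neighbouring carbons.

Now the products: `C[SH:1]`, `[Br-:8]` and `[CH2:4]=[C:2]1CC1`. Reading across the arrow, S1-H2 forms, H2-C2 breaks and C4-Br8 breaks. C2-C4 rises to a double bond, which stands outside the ring, with C2 still in the ring. The sulfur takes the hydrogen and leaves carbon alone; the whole event is an elimination, and the shape of the transition state in the calculation is anti.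

What do we want to know? Where on the path does the transition state lie? Do the three bonds change as one, or does one of them go before the others? How high is the climb?

Two conventions, so that we all mean the same thing. On the bonds, the bond orders are of Wiberg's kind, in the IAO basis. On the energies, energies are given in electronic energy at B3LYP-D3(BJ)/ma-def2-SVP (with p functions on hydrogen) in a conductor-like polarizable continuum model of acetonitrile, unless something else is named, and a barrier is counted from the complex of the two partners; the geometries were optimised in that medium too.

We walk from the reactant end. The things to look at are the distance from sulfur to the hydrogen and the two bonds that have to go. In the computed path, 2% into the stretch of the path in which the bonds change, the electronic energy at B3LYP-D3(BJ)/ma-def2-SVP (with p functions on hydrogen) in a conductor-like polarizable continuum model of acetonitrile stands at 3.8 kcal/mol above the complex of the two partners; S1-H2 is 2.26 Å long (bond order 0.07), H2-C2 is 1.11 Å long (0.84), C4-Br8 is 2.12 Å long (0.88).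

Next we ask for the top of the path. For its place, the transition state lies at 55% of the stretch of the path in which the bonds change. With our eyes on the same three bonds there, 55% into the stretch of the path in which the bonds change, the electronic energy at B3LYP-D3(BJ)/ma-def2-SVP (with p functions on hydrogen) in a conductor-like polarizable continuum model of acetonitrile stands at 14.1 kcal/mol above the complex of the two partners; S1-H2 is 1.79 Å long (bond order 0.34), H2-C2 is 1.25 Å long (0.57), C4-Br8 is 2.69 Å long (0.30).

Now the question of sequence. Each bond has a mark of its own on the path. For the bond to bromine, C4-Br8 reaches half of its change at 42% of the stretch of the path in which the bonds change. For the two bonds at the hydrogen, H2-C2 reaches half of its change at 60% of that stretch, and S1-H2 reaches half of its change at 60% of that stretch. As for the leaving group against the hydrogen transfer, along the path S1-H2 lags behind C4-Br8, and along the path H2-C2 lags behind C4-Br8. For the pair at H2 itself, along the path H2-C2 and S1-H2 change together. Does any of this split the path into parts? By the computed profile, the path runs in one stage.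

How high is the climb, then? The path we are following has a barrier of 14.1 kcal/mol in electronic energy above the complex of the two partners at B3LYP-D3(BJ)/ma-def2-SVP (with p functions on hydrogen) in a conductor-like polarizable continuum model of acetonitrile. On the same geometries, the second level yields a barrier of 23.8 kcal/mol in electronic energy above the complex of the two partners at ωB97M-V/def2-TZVP//B3LYP-D3(BJ)/ma-def2-SVP (with p functions on hydrogen) in a conductor-like polarizable continuum model of acetonitrile.

What remains is the product end, where we look at where the hydrogen has settled and where the bromide stands: 97% into the stretch of the path in which the bonds change, the electronic energy at B3LYP-D3(BJ)/ma-def2-SVP (with p functions on hydrogen) in a conductor-like polarizable continuum model of acetonitrile stands at 2.4 kcal/mol above the complex of the two partners; S1-H2 is 1.36 Å long (bond order 0.90), H2-C2 is 1.95 Å long (0.06), C4-Br8 is 3.01 Å long (0.03).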